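`CC/[CH:3]=[CH:5]/[CH:8]=[CH2:9].O=[N+]([O-])[C:7]#[C:2]C(F)(F)F>>CC[C@@H:3]1[CH:5]=[CH:8][CH2:9][C:2](C(F)(F)F)=[C:7]1[N+](=O)[O-]`

`N#C/[CH:3]=[CH:5]/[CH:8]=[CH2:9].O=[N+]([O-])[C:7]#[C:2]C(F)(F)F>>N#C[C@@H:3]1[CH:5]=[CH:8][CH2:9][C:2](C(F)(F)F)=[C:7]1[N+](=O)[O-]`

The pair shown is made of two reactions of a single class: each time, from left to right as drawn, a Diels-Alder reaction with an alkyne as the dienophile.

Both reactions share one left-hand partner, the alkyne whose triple bond joins C7 and C2, with a nitro group on C7 and a trifluoromethyl group on C2. The other left-hand partner is a diene with the carbon chain C3, C5, C8, C9, double bonds at C5-C3 and C9-C8, and a methylene end at C9. In the ethyl member an ethyl group stands on C3; in the cyano member a cyano group stands there. The right-hand side of each member is a single molecule, a six-membered carbon ring closed through C3, C5, C8, C9, C2 and C7. Two bonds form, the same in both members: C9-C2 and C3-C7. No connection between two atoms is lost; the bonds that are gone belong to multiple bonds. C5-C3 drops to a single bond, C9-C8 drops to a single bond, and C8-C5 rises to a double bond. C2-C7, a triple bond on the left-hand side, is a double bond on the right-hand side. The one changed group is the substituent on C3. On the left-hand side it sits on C3, an end carbon of the diene and an atom whose bonds change. On the right-hand side it sits on that same atom, a ring carbon that carries the new bond C3-C7.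

Either member's reaction energy is a difference between the separate, relaxed molecules of the two sides: right-hand side less left-hand side; the four numbers rest on the structures optimised at B3LYP-D3(BJ)/def2-SVP; reaction energies are ranked with their signs, the more negative being the lower, and not ranked at 1.0 kcal/mol or less apart; neither the kind of energy nor the medium changes: each number is an electronic reaction energy in the gas phase.

Taken at B3LYP/def2-SVP, the reaction energy is -75.6 kcal/mol in the ethyl member's case and -66.4 kcal/mol in the cyano member's; the two differ by 9.2 kcal/mol, with the ethyl member the lower.

At B3LYP-D3(BJ)/def2-SVP the reaction energy of the ethyl member is -87.0 kcal/mol and that of the cyano member -76.2 kcal/mol: the ethyl member is lower in reaction energy by 10.8 kcal/mol.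

The cyano member's reaction energy less the ethyl member's equals the energy of an exchange on paper, in which the cyano member's reaction runs forwards and the ethyl member's backwards.

The ethyl member's reaction energy shifts by -11.4 kcal/mol between B3LYP/def2-SVP and B3LYP-D3(BJ)/def2-SVP; the cyano member's shifts by -9.8 kcal/mol; the difference reads +9.2 kcal/mol at B3LYP/def2-SVP and +10.8 kcal/mol at B3LYP-D3(BJ)/def2-SVP and so changes by 1.6 kcal/mol.

For this class the count runs over 112 pairs, which draw on 157 reactions: the median sizes are 9.1 kcal/mol for the shift of a reaction energy and 0.3 kcal/mol for the change of a difference; in eight pairs out of ten the change stays at 0.8 kcal/mol or less; 89 pairs can be ranked at B3LYP/def2-SVP, and at B3LYP-D3(BJ)/def2-SVP the ranking is unchanged in 87, reversed in none and lost, as too close, in 2; this pair was itself counted for the class.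

Looking ahead to the next pair of this class, estimate the difference at B3LYP-D3(BJ)/def2-SVP by the one at B3LYP/def2-SVP; eight times out of ten the two lie within 0.8 kcal/mol; the ranking is kept in 87 of 89 ranked pairs; a difference changes by 0.3 kcal/mol in the median, a reaction energy on its own shifts by 9.1 kcal/mol: at least twice as much; agreement between the two settings is counted; the accuracy of either level is a separate matter.

This pair: a change of 1.6 kcal/mol in the difference, outside the 0.8 kcal/mol that covers eight pairs in ten; and the ethyl member keeps the lower reaction energy from B3LYP/def2-SVP to B3LYP-D3(BJ)/def2-SVP.

How often such an estimate holds was counted on some computed cases of the class; for further cases it may hold less often.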